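Let us begin at the board with what the drawing gives us, and take our time over it. Here is the step as drawn: `c1ccc(Oc2cc[n:9][c:1]([N:8]=[N+:5]=[N-:4])c2)cc1>>c1ccc(Oc2cc[n:9]3[n:4][n:5][n:8][c:1]3c2)cc1`.

As drawn, from left to right, this step is an azide-tetrazole ring closure.

On the left we have a pyridine ring with two groups on it. C1 carries the azide chain, which is bonded through N8, runs on to N5 and ends at N4. The ring nitrogen N9 stands right next to C1. A phenoxy group sits on the ring carbon opposite N9, and its oxygen bridges the pyridine ring and the phenyl ring. Neither that oxygen nor the phenyl ring carries a label. In the azide chain as drawn, N5 has a formal positive charge and N4 a formal negative charge.

Now count neighbours. On the left N4 has one neighbour, N5, and N9 has two, both in the ring. On the right N4 and N9 are bonded to each other, so a ring closes through C1, N8, N5, N4 and N9. The product as drawn has a five-membered ring sharing an edge with the six-membered ring, and both formal charges are gone from the drawing. The new bond is N9-N4.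

To follow the bonds we need a convention: charges are IAO charges and bond orders are Wiberg bond orders in the IAO basis. By those computed orders, C1-N8 goes up and N5-N4 goes down in the same step.

Then the energies, where energies are given in electronic energy at B3LYP-D3(BJ)/def2-SVP in the gas phase, unless something else is named, and a barrier is counted from the minimum at the reactant end of the path. Let us put our eye on N9-N4 during the climb. At 27% of the stretch of the path in which the bonds change the electronic energy at B3LYP-D3(BJ)/def2-SVP in the gas phase is 18.8 kcal/mol above the minimum at the reactant end of the path, with N9-N4 at 2.20 Å (bond order 0.24).

How high is the top of the path? The calculation finds a barrier of 20.4 kcal/mol in electronic energy above the minimum at the reactant end of the path at B3LYP-D3(BJ)/def2-SVP in the gas phase. Beside it stands a barrier of 19.8 kcal/mol in electronic energy above the minimum at the reactant end of the path at ωB97M-V/def2-TZVP//B3LYP-D3(BJ)/def2-SVP in the gas phase.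

Where on the stretch does the transition state lie? The transition state lies at 47% of the stretch of the path in which the bonds change, and judged by how far the bond changes have come, the transition state is early.

In how many stages do the bonds change? Along the path the bonds change in one stage.

At what place does the new bond between N9 and N4 reach the midpoint of its change? N9-N4 reaches half of its change at 60% of the stretch of the path in which the bonds change.

We look at N9-N4 once more, on the way toward the right-hand structure. At 74% of the stretch of the path in which the bonds change the electronic energy at B3LYP-D3(BJ)/def2-SVP in the gas phase is 16.3 kcal/mol above the minimum at the reactant end of the path, with N9-N4 at 1.70 Å (bond order 0.78).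

The point at 74% of that stretch is not the path's end: its energy stands 14.5 kcal/mol above the minimum at the product end of the path. The step as a whole has a reaction energy in electronic energy between the minima at the two ends of the path at B3LYP-D3(BJ)/def2-SVP in the gas phase that comes to 1.8 kcal/mol. B3LYP-D3(BJ)/def2-SVP puts this step's reaction energy too high: on the same geometries ωB97M-V/def2-TZVP gives -3.9 kcal/mol. In electronic energy the step is therefore downhill, not uphill.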